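Start with what the drawing puts around the reacting atoms, and keep it in front of you: `C[C:1](=[O:8])[C:5](c1cccnc1)=[C:2]=[O:7].C[C:9](C(F)(F)F)=[O:4]>>C[C:1]1=[C:5](c2cccnc2)[C:2](=[O:7])[O:4][C@:9](C)(C(F)(F)F)[O:8]1`. In the first partner, C5 carries the pyridyl ring and links the ketene carbon C2 to C1, the carbonyl carbon of the acetyl group. C1 holds a methyl group and the oxygen O8, while C2 holds O7. In the second partner, C9 carries a methyl group and a trifluoromethyl group, and its oxygen is O4. The step drawn here, read from left to right, is a [4+2] cycloaddition of an alpha-oxoketene with a carbonyl compound to a 1,3-dioxin-4-one.

Which bonds must change? Two bonds form, O8-C9 and C2-O4. C9-O4 drops to a single bond, O8-C1 drops to a single bond, C5-C2 drops to a single bond, and C1-C5 rises to a double bond. You can count a six-membered ring in the drawn product.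

Now picture yourself with only these drawings. The forecaster reasoned that C2 should be strongly electrophilic and that O4 should be the natural nucleophile to meet it. The forecaster judged O8 to be only a modest nucleophile. The trifluoromethyl group should make C9 quite electrophilic. The forecaster concluded that C2-O4 should change first and that O8-C9 should close afterward. The transition state should be central. The forecaster reasoned that two strong new sigma bonds and a preorganised complex should ease the barrier. A smooth descent from one transition state would come next, with no hidden intermediate.

Now to the calculation. For what comes, energies are given in electronic energy at B3LYP-D3(BJ)/def2-SVP in the gas phase, unless something else is named, and a barrier is counted from the complex of the two partners. Also, the bond orders are of Wiberg's kind, in the IAO basis.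

Where does the transition state lie? The transition state lies at 46% of the stretch of the path in which the bonds change. Look at O8-C9 and C2-O4 at that point. 46% into the stretch of the path in which the bonds change, the electronic energy at B3LYP-D3(BJ)/def2-SVP in the gas phase stands at 8.8 kcal/mol above the complex of the two partners; O8-C9 is 2.05 Å long (bond order 0.23), C2-O4 is 2.07 Å long (0.21).

How high is it? The calculation puts the climb at an 8.8 kcal/mol barrier in electronic energy above the complex of the two partners at B3LYP-D3(BJ)/def2-SVP in the gas phase. Beside that stands an 11.3 kcal/mol barrier in electronic energy above the complex of the two partners at ωB97M-V/def2-TZVP//B3LYP-D3(BJ)/def2-SVP in the gas phase. The blind forecast of 14.0 kcal/mol for the barrier in electronic energy above the complex of the two partners at B3LYP-D3(BJ)/def2-SVP in the gas phase was 5.2 kcal/mol too high.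

And the position of the transition state? The blind forecast that the transition state would be central does not hold: judged by how far the bond changes have come, the transition state is early.

Do the bonds change together or one after the other? The forecast that C2-O4 would change before O8-C9 along the path does not hold: along the path O8-C9 and C2-O4 change together. At the transition state, O8-C9 and C2-O4 are about equally far along.

The blind forecast that the path would run in one stage holds: the path has a single stage.

Read O8-C9 and C2-O4 once more on the descent. 97% into the stretch of the path in which the bonds change, the electronic energy at B3LYP-D3(BJ)/def2-SVP in the gas phase stands at 16.6 kcal/mol below the complex of the two partners; O8-C9 is 1.45 Å long (bond order 0.88), C2-O4 is 1.42 Å long (0.90).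

The point at 97% of that stretch is not the path's end: its energy stands 6.8 kcal/mol above the minimum at the product end of the path. The calculation finds a -23.4 kcal/mol reaction energy in electronic energy between the minima at the two ends of the path at B3LYP-D3(BJ)/def2-SVP in the gas phase.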